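What can be read off the drawings before any energy is asked for? In `C1CC1[N+:5](=[CH2:3])[O-:7]` the carbon C3 is an unsubstituted methylene end, N5 carries a cyclopropyl ring and a formal positive charge, and O7 carries the formal negative charge. In `O=C1OC[CH:4]=[CH:1]1` the two alkene carbons belong to a five-membered lactone: C1 is bonded to the ester carbonyl carbon, and C4 is bonded to the ring methylene that leads to the ring oxygen. The product `O=C1OC[C@H:4]2[CH2:3][N:5](C3CC3)[O:7][C@@H:1]12` shows what has to happen. C3-C4 forms and O7-C1 forms, C3-N5 drops to a single bond, and C4-C1 drops to a single bond. The reacting atoms make a ring of five atoms at the transition state, which is endo.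

How high should the climb be? The forecaster reasoned that the ester group next to the alkene would speed the addition. It thought the cyclopropyl group would contribute only a small donation. How much energy should come out? The forecaster expected a clearly negative reaction energy, since it reasoned that two pi bonds would be traded for two sigma bonds. It thought that the lost conjugation of the lactone and the newly fused ring would offset part of that gain.

A number needs its convention, and here the level is ωB97M-V/def2-TZVP//B3LYP-D3(BJ)/def2-SVP in the gas phase and the energies are given in electronic energy, unless something else is named; a barrier is counted from the separated molecules. For the saddle point the calculation finds a barrier of 12.7 kcal/mol in electronic energy above the separated molecules at ωB97M-V/def2-TZVP//B3LYP-D3(BJ)/def2-SVP in the gas phase. On the climb: the blind forecast of 14.0 kcal/mol for the barrier in electronic energy above the separated molecules at ωB97M-V/def2-TZVP//B3LYP-D3(BJ)/def2-SVP in the gas phase came out 1.3 kcal/mol too high, which counts as a hit. The two sides are separated by a -30.3 kcal/mol reaction energy in electronic energy between the separate, relaxed molecules of the two sides at ωB97M-V/def2-TZVP//B3LYP-D3(BJ)/def2-SVP in the gas phase. The blind forecast of -27.0 kcal/mol for the reaction energy in electronic energy between the separate, relaxed molecules of the two sides at ωB97M-V/def2-TZVP//B3LYP-D3(BJ)/def2-SVP in the gas phase came out 3.3 kcal/mol too high.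

Which kind of energy is meant? Zero-point energy is the vibrational energy that a molecule keeps even in its lowest state. With it included, the same saddle point has a barrier of 14.2 kcal/mol in electronic energy with zero-point energy above the separated molecules at ωB97M-V/def2-TZVP//B3LYP-D3(BJ)/def2-SVP in the gas phase. The thermal step comes next: going from electronic energy to enthalpy at B3LYP-D3(BJ)/def2-SVP in the gas phase moves the barrier, counted from the separated molecules, by 1.0 kcal/mol, which counts as about the same. Then the free energy has to be known, and going from electronic energy to free energy (harmonic, 1 atm) at B3LYP-D3(BJ)/def2-SVP in the gas phase raises the barrier, counted from the separated molecules, by 14.6 kcal/mol. Treating the low modes differently leaves a barrier of 27.6 kcal/mol in free energy (low modes after Grimme, 1 atm) above the separated molecules at ωB97M-V/def2-TZVP//B3LYP-D3(BJ)/def2-SVP in the gas phase. With the other standard state and harmonic modes the result is a barrier of 25.4 kcal/mol in free energy (harmonic, 1 M) above the separated molecules at ωB97M-V/def2-TZVP//B3LYP-D3(BJ)/def2-SVP in the gas phase.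

What do other levels say on the same geometries? Side by side, with the saddle point and the minima on both sides kept as optimised at B3LYP-D3(BJ)/def2-SVP, the barrier in electronic energy above the separated molecules in the gas phase comes to 5.5 kcal/mol at B3LYP-D3(BJ)/def2-SVP, 13.8 kcal/mol at B3LYP/6-31G(d), 13.5 kcal/mol at M06-2X/def2-TZVP, 3.9 kcal/mol at PBE0-D3(BJ)/def2-SVP and 12.7 kcal/mol at ωB97M-V/def2-TZVP. Against the geometry's own level, going from B3LYP-D3(BJ)/def2-SVP to M06-2X/def2-TZVP//B3LYP-D3(BJ)/def2-SVP, in electronic energy in the gas phase, raises the barrier, counted from the separated molecules, by 8.0 kcal/mol. In the same comparison, going from B3LYP-D3(BJ)/def2-SVP to PBE0-D3(BJ)/def2-SVP//B3LYP-D3(BJ)/def2-SVP, in electronic energy in the gas phase, lowers the barrier, counted from the separated molecules, by 1.7 kcal/mol.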